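Begin with what the forecaster could see, and what not. It could see the structures, the bonds that change, the level and the medium, and it had no number of the calculation in hand. Look with it at the step as drawn: `COC[NH2+:1][BH3-:7].C1CC([N:3]=[CH2:2])C1>>COC[NH:1][BH2:7].C1CC([NH:3][CH3:2])C1`. The step drawn here, read from left to right, is a transfer of two hydrogens from an amine borane to an imine. Partner A is `[BH3-:7][NH2+:1]COC`, which bears N1, H7, B7 and H1, and partner B is `[CH2:2]=[N:3]C1CCC1`, which bears C2 and N3.

Read the structures slowly with me. N1 carries two hydrogens, one of them H1, together with a methoxymethyl group and B7. The drawing puts a formal plus on N1 and a formal minus on B7. B7 carries three hydrogens, one of them H7. In the other molecule a double bond joins the methylene end C2 to N3. That molecule also carries a ring of four carbons. The ring is attached at N3. What has to happen? H1 must leave N1 and bind N3, and H7 must leave B7 and bind C2. C2-N3 drops to a single bond.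

Now put yourself in the forecaster's place. The forecaster pictured a cyclic transition state holding both moving hydrogens. The forecaster reasoned that the step should be strongly downhill. It argued that the cyclic arrangement should help as well. The forecaster judged the barrier from the complex on those two points. The forecaster expected H1 to stay fairly close to N1 on a stretched bond. It expected the new bond from H1 to N3 to be partly made. The forecaster concluded that the transition state would be central.

Now turn to the calculation. What does its saddle point look like? The structure carries a single imaginary frequency of 1291i cm-1. Along the path the bonds change in one stage. Take H1 and the nitrogen it leaves. The optimised structures give H1-N1 at 1.04 Å at the reactant end of the path and H1-N1 at 1.23 Å at the transition state. The forecast of 1.18 Å for H1-N1 came out 0.05 Å too short, which counts as a hit.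

Now look at the other side of H1. Seen from the product, the computed path has H1-N3 at 1.02 Å at the product end of the path and H1-N3 at 1.35 Å at the transition state. The forecast of 1.45 Å for H1-N3 came out 0.10 Å too long, which counts as a hit.

And H7? There you find B7-H7 at 1.23 Å at the reactant end of the path, then B7-H7 at 1.36 Å at the transition state, and beside it H7-C2 at 1.50 Å.

Lengths take you part of the way, and bond orders take you on. By bond order is meant the Wiberg bond order in the IAO basis, by charge the IAO charge, at B3LYP-D3(BJ)/def2-SVP. What do they show at the saddle point? The bond order of H1-N1 at the transition state, 0.51, is smaller than that of B7-H7, 0.58, and the bond order of H1-N3 at the transition state, 0.39, and that of H7-C2, 0.36, are about the same. C2-N3 and B7-N1 have their own values, a bond order of 1.46 for C2-N3 at the transition state and a bond order of 0.92 for B7-N1. How far has the change gone? The four forming and breaking bonds have made 38% of their change in bond order on average, and H1-N3, H7-C2, H1-N1 and B7-H7 are about equally far along at the transition state. The calculation adds a synchronicity of 0.97 at the transition state. The blind forecast that the transition state would be central does not hold: the transition state is early.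

What about charge between the partners? Partner A has given up 0.09 e of charge at the transition state, and partner B has taken up 0.09 e of charge at the transition state. Which bonds carry the imaginary mode? Of the stretching of the four forming and breaking bonds in the imaginary mode, H1-N3 makes up 42%, and of the stretching of the four forming and breaking bonds in the imaginary mode, H1-N1 makes up 40%.

You can now ask about energy. The setting, unless another is named: electronic energy, ωB97M-V/def2-TZVP//B3LYP-D3(BJ)/def2-SVP, the gas phase, with a barrier measured from the complex of the two partners. What does it cost to bend the partners into shape? The electronic distortion energy of partner B at B3LYP-D3(BJ)/def2-SVP in the gas phase, 9.8 kcal/mol, is smaller than that of partner A, 27.2 kcal/mol. The 27.2 kcal/mol of electronic energy to distort partner A, the 9.8 kcal/mol of electronic energy to distort partner B and the electronic interaction energy of -32.8 kcal/mol between them add up to the barrier of 4.2 kcal/mol in electronic energy above the separated molecules at B3LYP-D3(BJ)/def2-SVP in the gas phase. Over the whole step the calculation gives a reaction energy of -25.2 kcal/mol between the minima at the two ends of the path, in electronic energy at ωB97M-V/def2-TZVP//B3LYP-D3(BJ)/def2-SVP in the gas phase. And how high is the climb from the complex? The step faces a barrier that comes to 22.6 kcal/mol above the complex of the two partners, in electronic energy at ωB97M-V/def2-TZVP//B3LYP-D3(BJ)/def2-SVP in the gas phase. The blind forecast of 19.0 kcal/mol for the barrier in electronic energy above the complex of the two partners at ωB97M-V/def2-TZVP//B3LYP-D3(BJ)/def2-SVP in the gas phase came out 3.6 kcal/mol too low.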